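On the board stands molecule A, `C1CN(C(=O)c2c(c(-c3ccc(Cl)cc3)[s:7][c:6]2[NH:4][C:2]([CH3:5])=[O:1])-c2ccc(cc2)Cl)CCC1`. We begin at the piperidine ring, whose nitrogen holds a carbonyl group, and step from that carbonyl onto a thiophene ring. Round the thiophene we pass a pair of chlorophenyl groups on adjacent ring carbons, then S7, and arrive at C6, the ring carbon beside S7 that carries N4. On N4 sit H4 and C2, and C2 holds O1 and the methyl carbon C5. The bond we turn is C2-N4.

Next to it stands molecule B, `c1cccc([C@H]2C[C@@H:10]2[C:13](=[O:9])[NH:11][c:12]2[c:8]([nH]c3c2cc(F)cc3)C(O)=O)c1`. We begin at the fluorine on the benzene part of an indole, cross the ring fusion into the pyrrole ring, and arrive at C12, whose neighbour C8 holds a carboxylic acid and the ring nitrogen. C12 carries N11, N11 carries H11 and C13, and C13 holds O9 and C10, a cyclopropane carbon whose neighbour in that ring bears a phenyl group. The bond we turn here is C13-N11. Geometries and energies were produced by a neural network potential, OrbMol v2.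

Side by side, each moving part is a carbonyl carbon joined to a nitrogen that carries a hydrogen and an aromatic ring carbon. The step, each time, is a turn around the bond from carbon to nitrogen in an N-aryl amide. The drawings part at the edges: C2 holds a methyl carbon where C13 holds a cyclopropane carbon, and C6 has a ring sulfur beside it where C12 has C8 with its acid. These molecules differ in more than the groups next to the axis. Farther out, molecule A carries its piperidine amide and chlorophenyl groups, molecule B its fluorine and phenyl group.

We begin the turn with molecule A. At the outset C6 of molecule A stands on the side of O1, and at the finish H4 does. The torsion O1-C2-N4-H4 of molecule A reads 65° at the top, against about 175° at the outset and about 5° at the finish. At the top both groups on N4 of molecule A lean toward O1, one on each face of the carbonyl plane. C2-N4 of molecule A is 1.37 Å at the outset, 1.45 Å at the top and 1.38 Å at the finish. The angle sum at N4 of molecule A reads about 340° at the top, against 359° at the outset and 359° at the finish. The group joined through N4-C6 of molecule A turns as well, and the tilt about N4-C6, counted from flat, of molecule A moves from about 5° through about 20° at the top to about 50°. Barriers count from the first minimum, in gas-phase electronic energy. We read off a 19.5 kcal/mol barrier for molecule A and a barrier of 13.5 kcal/mol for the way back of molecule A. A single starting conformer stands behind each barrier. The end of molecule A lies 6.0 kcal/mol above the start. The potential was trained to match ωB97M-V with def2-TZVPD.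

Now we walk molecule B over the same ground. At the outset H11 of molecule B stands on the side of O9, and at the finish C12 does. At the top the torsion O9-C13-N11-H11 of molecule B comes to 57°; it is about 10° at the outset and about 165° at the finish. At the top H11 and C12 of molecule B straddle the carbonyl plane and lean toward O9. C13-N11 of molecule B reads 1.46 Å at the top, against 1.38 Å at the outset and 1.37 Å at the finish. At the outset the sum of the three bond angles at N11 of molecule B is 359°, at the top about 335°, at the finish 357°. C12-N11 of molecule B turns as well on the way, and at the outset the departure from flat about C12-N11 of molecule B is about 55°, at the top about 50°, at the finish about 40°. This turn meets a barrier of 14.0 kcal/mol for molecule B. Each molecule has one computed saddle point here, and more may exist. End minus start of molecule B is 0.9 kcal/mol, too little to call one the lower. Molecule B passes over a barrier 5.5 kcal/mol lower than that of molecule A.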